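A: On the reacting atoms, as drawn in `COC[S@:5]([CH2:3][C:9](C)=[CH2:8])=[N:2]C(C)=O>>COC[S:5][N:2](C(C)=O)[CH2:8][C:9](C)=[CH2:3]`, S5 carries a methoxymethyl group and the C3 methylene of the chain, and it is doubly bonded to N2. N2 bears an acetyl group. C9 bears a methyl group, and C8 is the terminal methylene.

B: Which bonds must change?

A: C8-N2 forms and C3-S5 breaks. C9-C3 rises to a double bond and C8-C9 drops to a single bond.

A: As drawn, from left to right, this step is a [2,3] rearrangement of an allyl sulfilimine to an N-allyl sulfenamide.

B: What did the forecast make of the structures alone?

A: The forecaster reasoned that the sulfur-nitrogen bond was polarized and weak, so that nitrogen should be a good internal nucleophile. It reasoned that the allylic carbon-sulfur bond was weak too. It thought the methyl group on C9 would stabilize the developing alkene character. Those features should ease the climb.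

B: And the energy of the whole step?

A: The forecaster reasoned that the step traded a weak charge-separated sulfur-nitrogen double bond and a weak carbon-sulfur bond for a normal sulfur-nitrogen single bond and a strong carbon-nitrogen single bond. It expected a neutral amide product with no formal charge separation. The reaction should run clearly downhill.

B: How high is the barrier?

A: The setting, unless another is named: electronic energy, ωB97M-V/def2-TZVP//B3LYP-D3(BJ)/def2-SVP, the gas phase, with a barrier measured from the reactant at its lowest located minimum. The calculation arrives at a 26.8 kcal/mol barrier at ωB97M-V/def2-TZVP//B3LYP-D3(BJ)/def2-SVP in the gas phase, in electronic energy, above the reactant at its lowest located minimum.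

A: The blind forecast of 19.0 kcal/mol for the barrier in electronic energy above the reactant at its lowest located minimum at ωB97M-V/def2-TZVP//B3LYP-D3(BJ)/def2-SVP in the gas phase was 7.8 kcal/mol too low.

B: Go on through the other kinds of energy.

A: Next comes a 25.9 kcal/mol barrier at ωB97M-V/def2-TZVP//B3LYP-D3(BJ)/def2-SVP in the gas phase, in electronic energy with zero-point energy, above the reactant at its lowest located minimum. Then there is a 25.6 kcal/mol barrier at ωB97M-V/def2-TZVP//B3LYP-D3(BJ)/def2-SVP in the gas phase, in enthalpy, above the reactant at its lowest located minimum. Free energy brings a 27.0 kcal/mol barrier at ωB97M-V/def2-TZVP//B3LYP-D3(BJ)/def2-SVP in the gas phase, in free energy (harmonic, 1 atm), above the reactant at its lowest located minimum.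

B: And with the low modes treated?

A: That version is a 26.2 kcal/mol barrier at ωB97M-V/def2-TZVP//B3LYP-D3(BJ)/def2-SVP in the gas phase, in free energy (low modes after Grimme, 1 atm), above the reactant at its lowest located minimum.

B: What about the standard state?

A: For a dissolved species, the standard state of a free energy is the reference concentration at which that species is taken to stand. On that footing the calculation has a 27.0 kcal/mol barrier at ωB97M-V/def2-TZVP//B3LYP-D3(BJ)/def2-SVP in the gas phase, in free energy (harmonic, 1 M), above the reactant at its lowest located minimum. Beside it stands a 26.2 kcal/mol barrier at ωB97M-V/def2-TZVP//B3LYP-D3(BJ)/def2-SVP in the gas phase, in free energy (low modes after Grimme, 1 M), above the reactant at its lowest located minimum.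

B: Now keep the geometries and change the level.

A: With the saddle point and the minima on both sides kept as optimised at B3LYP-D3(BJ)/def2-SVP, the barrier in electronic energy above the reactant at its lowest located minimum in the gas phase comes to 16.6 kcal/mol at B3LYP-D3(BJ)/def2-SVP, 20.1 kcal/mol at B3LYP-D3(BJ)/def2-TZVP, 23.7 kcal/mol at ωB97X-D/6-311+G(d,p) and 26.8 kcal/mol at ωB97M-V/def2-TZVP.

B: Set against the geometry's own level?

A: In electronic energy in the gas phase, the change from B3LYP-D3(BJ)/def2-SVP to B3LYP-D3(BJ)/def2-TZVP//B3LYP-D3(BJ)/def2-SVP raises the barrier, counted from the reactant at its lowest located minimum, by 3.5 kcal/mol. Likewise, in electronic energy in the gas phase, the change from B3LYP-D3(BJ)/def2-SVP to ωB97X-D/6-311+G(d,p)//B3LYP-D3(BJ)/def2-SVP raises the barrier, counted from the reactant at its lowest located minimum, by 7.1 kcal/mol.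

B: And continuum models around the molecule?

A: Going from the gas phase to a conductor-like polarizable continuum model of acetonitrile at B3LYP-D3(BJ)/def2-SVP, in electronic energy, raises the barrier, counted from the reactant at its lowest located minimum, by 1.5 kcal/mol. Then, going from the gas phase to the SMD (solvation model based on density) continuum model of acetonitrile at B3LYP-D3(BJ)/def2-SVP, in electronic energy, moves the barrier, counted from the reactant at its lowest located minimum, by 0.6 kcal/mol: the two values count as about the same. Next, going from the gas phase to a conductor-like polarizable continuum model of toluene at B3LYP-D3(BJ)/def2-SVP, in electronic energy, moves the barrier, counted from the reactant at its lowest located minimum, by 0.8 kcal/mol: the two values count as about the same. Finally, going from the gas phase to the SMD (solvation model based on density) continuum model of toluene at B3LYP-D3(BJ)/def2-SVP, in electronic energy, moves the barrier, counted from the reactant at its lowest located minimum, by 0.3 kcal/mol: the two values count as about the same.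

B: Where does the step lead?

A: The step has a reaction energy of -20.8 kcal/mol at ωB97M-V/def2-TZVP//B3LYP-D3(BJ)/def2-SVP in the gas phase, in electronic energy, between the minima at the two ends of the path. It also has a reaction energy of -23.1 kcal/mol at ωB97M-V/def2-TZVP//B3LYP-D3(BJ)/def2-SVP in the gas phase, in electronic energy, between the reactant and the product, each at its lowest located minimum. The calculation shows a reaction energy of -26.8 kcal/mol at B3LYP-D3(BJ)/def2-SVP in the gas phase, in electronic energy, between the minima at the two ends of the path.

A: The blind forecast of -22.0 kcal/mol for the reaction energy in electronic energy between the reactant and the product, each at its lowest located minimum at ωB97M-V/def2-TZVP//B3LYP-D3(BJ)/def2-SVP in the gas phase was 1.1 kcal/mol too high, which counts as a hit.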